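Which bonds are made and broken in the step `CC(C)(c1ccco1)[C:7]#[CH:3].C[S:1][OH:4]>>CC(C)(c1ccco1)[C:7](=[CH2:3])[S@@:1](C)=[O:4]`, and what sits at the reacting atoms on each side?

The step drawn here, read from left to right, is a syn addition of a sulfenic acid to an alkyne over five centres, giving the vinyl sulfoxide.

The bonds to make are C3-H4 and C7-S1, and the bond to break is O4-H4. H4 passes from O4 to C3. C3-C7 is drawn triple on the left side and double on the right. The left side holds two molecules. One, `[CH:3]#[C:7]C(C)(C)c1ccco1`, is a terminal alkyne: C3 is its end carbon and carries one hydrogen, and C7 is bonded to a carbon that bears two methyl groups and a furan ring, joined at the ring carbon next to the ring oxygen. The other, `C[S:1][OH:4]`, is the sulfenic acid, with a methyl group and O4 on S1 and with H4 on O4. The right side holds the single molecule `[CH2:3]=[C:7]([S@@:1](C)=[O:4])C(C)(C)c1ccco1`. In it C3 is a methylene end with two hydrogens, one of them the former H4. C7 carries C3 by the double bond, S1, and the carbon with the two methyl groups and the furan ring. S1 carries C7, a methyl group and O4, which is drawn doubly bonded to it and has no hydrogen, and the drawing fixes the configuration at this sulfur.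

The comparison is of electronic energies in the gas phase; by reaction energy is meant the difference between the separate, relaxed molecules of the two sides; the geometries come from B3LYP-D3(BJ)/def2-SVP and stay the same at both levels. This step's reaction energy is -29.5 kcal/mol at M06-2X/def2-TZVP and -32.0 kcal/mol at ωB97M-V/def2-TZVP; that is a shift of -2.5 kcal/mol. Among the 289 steps counted for this class, the same change of level shifts the reaction energy by -2.9 kcal/mol in the median, by -3.4 kcal/mol to -2.6 kcal/mol in eight of ten; this step, one of those counted, lies over that span. As to a further step of the class, the class's rule gives its reaction energy at ωB97M-V/def2-TZVP as the one at M06-2X/def2-TZVP less 2.9 kcal/mol, allowing 0.5 kcal/mol (how far the span above reaches from its median); such a margin covers the move from one level to the other and says nothing of the error left at the second. Applied to this step, the rule turns -29.5 kcal/mol into -32.4 kcal/mol (less 2.9 kcal/mol), against -32.0 kcal/mol at ωB97M-V/def2-TZVP, a gap of 0.4 kcal/mol, inside the margin; since the margin is the span's longer side, a step beyond the end nearer the median can still lie inside it.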